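I start with what is drawn. One partner is `[H]/[N:4]=[CH:9]/C=C`, an imine. Its nitrogen N4 carries one hydrogen. Its carbon C9 carries one hydrogen and a vinyl group. The other partner is `[CH2:5]=[C:2]([CH3:8])N`. Here C2 bears an amino group, a methylene end C5 and a methyl group C8. H8 is one of the methyl hydrogens. The product is `C=CC(N)CC(=C)N`.

Now I list the bonds. C5-C9 forms. H8-N4 forms. C8-H8 breaks. C2-C5 drops to a single bond. C8-C2 rises to a double bond. C9-N4 drops to a single bond. I count the reacting atoms: C5, C2, C8, H8, N4, C9. They make a ring of six atoms at the transition state.

What would one expect from the structures alone? The forecaster reasoned that the amino group on C2 makes C5 nucleophilic. It reasoned that C9 next to the vinyl group would be a good electrophile. The carbon-carbon bond should therefore start the change. The forecaster pictured positive charge building on the side of C2 and negative charge on N4. It thought that N4 would pull H8 off C8 only once it had become basic enough. The forecaster concluded that C5-C9 would change before H8-N4, and that the path would run in two stages through one saddle point. The forecaster argued that such a polar pairing should keep the barrier below that of a plain hydrocarbon analogue. It thought the release of energy would push the transition state toward the reactant side, but it judged that the carbon-carbon bond should be advanced there, and its guess was central.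

Now I walk the path. I fix my conventions before any number. For bonding, bond orders are Wiberg bond orders in the IAO basis and charges are IAO charges. For energies, what follows is electronic energy at B3LYP-D3(BJ)/def2-SVP in the gas phase wherever nothing else is named, with each barrier counted from the complex of the two partners.

I look at the reactant end, at the two gaps that must close and at the methyl hydrogen. The calculation gives that at 1% of the stretch of the path in which the bonds change the electronic energy at B3LYP-D3(BJ)/def2-SVP in the gas phase is 5.7 kcal/mol above the complex of the two partners, with C5-C9 at 2.68 Å (bond order 0.05), H8-N4 at 2.08 Å (0.04), C8-H8 at 1.11 Å (0.89).

Next I want the top of the climb. Where does it lie? On its location: the blind forecast that the transition state would be central holds: judged by how far the bond changes have come, the transition state is central. How high is it? The calculation gives a barrier of 25.1 kcal/mol in electronic energy above the complex of the two partners at B3LYP-D3(BJ)/def2-SVP in the gas phase. A single point on the same geometry gives a barrier of 31.7 kcal/mol in electronic energy above the complex of the two partners at ωB97M-V/def2-TZVP//B3LYP-D3(BJ)/def2-SVP in the gas phase. On the height: the blind forecast of 16.0 kcal/mol for the barrier in electronic energy above the complex of the two partners at B3LYP-D3(BJ)/def2-SVP in the gas phase came out 9.1 kcal/mol too low.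

Then the question of the sequence of the carbon-carbon bond and the hydrogen transfer. On the sequence: the blind forecast that C5-C9 would change before H8-N4 along the path stays open: the calculation does not settle it. On the shape of the path: the forecast that the path would run in two stages does not hold: the path runs in one stage.

I finish at the product end, looking at the same three distances. The calculation gives that at 97% of the stretch of the path in which the bonds change the electronic energy at B3LYP-D3(BJ)/def2-SVP in the gas phase is -1.7 kcal/mol above the complex of the two partners, with C5-C9 at 1.71 Å (bond order 0.87), H8-N4 at 1.02 Å (0.87), C8-H8 at 2.08 Å (0.04).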